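Look at the two molecules as drawn before you think about any energy. In `CN(C)C(=O)[CH:4]=[N+:5]=[N-:2]` the carbon C4 bears a hydrogen and the dimethylamide carbonyl, and it is joined to N5, which is joined to the terminal N2. In `C[C:7]([N+](=O)[O-])=[CH2:6]` the carbon C7 bears a methyl group and a nitro group, while C6 is a plain methylene end. What has to happen? C4-C6 forms and N2-C7 forms, and the reacting atoms make a ring of five atoms at the saddle point, on the path where the amide carbonyl is s-cis to the C4-N5 double bond. The product is `CN(C)C(=O)[C@@H:4]1[N:5]=[N:2][C@@:7](C)([N+](=O)[O-])[CH2:6]1`, in which C7 has four substituents other than hydrogen.

How high would you put the barrier from the structures alone? The forecaster reasoned that the amide group stabilises the diazo carbon and should make it a poorer nucleophile. It thought that the nitro group should make the methylene end the electrophilic site. The forecaster judged both partners to be electron-poor, so the pairing was expected to be mismatched. It also expected the s-cis arrangement to cost a little against the best one. For the reaction energy, the forecaster argued that two pi bonds should be traded for two sigma bonds, which should release energy. It reasoned that lost conjugation on both partners and a stable dipole should reduce that gain.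

Now you need a convention: barriers are counted from the separated molecules; unless something else is named they are given in electronic energy, in the gas phase, at ωB97M-V/def2-TZVP//B3LYP-D3(BJ)/def2-SVP. For this saddle point the calculation gives a 12.1 kcal/mol barrier in electronic energy above the separated molecules at ωB97M-V/def2-TZVP//B3LYP-D3(BJ)/def2-SVP in the gas phase. On the barrier, the blind forecast of 14.0 kcal/mol for the barrier in electronic energy above the separated molecules at ωB97M-V/def2-TZVP//B3LYP-D3(BJ)/def2-SVP in the gas phase was 1.9 kcal/mol too high, which counts as a hit. The blind forecast of -28.0 kcal/mol for the reaction energy in electronic energy between the separate, relaxed molecules of the two sides at ωB97M-V/def2-TZVP//B3LYP-D3(BJ)/def2-SVP in the gas phase was 7.5 kcal/mol too high.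

Is that the only number you may call the barrier? Walk through the kinds of energy. With the vibrational ground level included you get a 13.5 kcal/mol barrier in electronic energy with zero-point energy above the separated molecules at ωB97M-V/def2-TZVP//B3LYP-D3(BJ)/def2-SVP in the gas phase. The enthalpy of activation is the difference in heat content between saddle point and reactants, thermal terms included. Here it appears as a 13.1 kcal/mol barrier in enthalpy above the separated molecules at ωB97M-V/def2-TZVP//B3LYP-D3(BJ)/def2-SVP in the gas phase. Next comes a 26.1 kcal/mol barrier in free energy (harmonic, 1 atm) above the separated molecules at ωB97M-V/def2-TZVP//B3LYP-D3(BJ)/def2-SVP in the gas phase. Treat the low modes differently and the same saddle point shows a 27.1 kcal/mol barrier in free energy (low modes after Grimme, 1 atm) above the separated molecules at ωB97M-V/def2-TZVP//B3LYP-D3(BJ)/def2-SVP in the gas phase. Change the standard state as well and you have a 25.2 kcal/mol barrier in free energy (low modes after Grimme, 1 M) above the separated molecules at ωB97M-V/def2-TZVP//B3LYP-D3(BJ)/def2-SVP in the gas phase.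

What do other levels say on the same geometries? Side by side, the barrier in electronic energy above the separated molecules in the gas phase, always with the saddle point and the minima on both sides as optimised at B3LYP-D3(BJ)/def2-SVP, comes to 8.0 kcal/mol at B3LYP-D3(BJ)/def2-SVP, 10.5 kcal/mol at M06-2X/6-311+G(d,p), 13.4 kcal/mol at M06-2X/def2-TZVP, 9.3 kcal/mol at PBE0-D3(BJ)/def2-TZVP and 12.1 kcal/mol at ωB97M-V/def2-TZVP. Measured from the geometry's own level, set against B3LYP-D3(BJ)/def2-SVP, M06-2X/def2-TZVP//B3LYP-D3(BJ)/def2-SVP raises the barrier, counted from the separated molecules, by 5.3 kcal/mol, both in electronic energy in the gas phase. And the medium? For one acetonitrile model, going from the gas phase to the SMD (solvation model based on density) continuum model of acetonitrile at B3LYP-D3(BJ)/def2-SVP, in electronic energy, lowers the barrier, counted from the separated molecules, by 1.7 kcal/mol. For toluene, going from the gas phase to the SMD (solvation model based on density) continuum model of toluene at B3LYP-D3(BJ)/def2-SVP, in electronic energy, moves the barrier, counted from the separated molecules, by 0.7 kcal/mol, which counts as about the same.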